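Here is the step on our board: `COc1cccc[c:9]1[C:8](=[O:4])[N-:7][Cl:6]>>COc1cccc[c:9]1[N:7]=[C:8]=[O:4].[Cl-:6]`. The forecaster pictured an anion with a nitrogen carrying a chlorine that should leave as chloride. The step drawn here, read from left to right, is a Hofmann rearrangement of an N-haloamide anion to an isocyanate and a halide ion.

Let us read the drawing ourselves before we go on. On the left, C9 is a ring carbon bonded to the carbonyl carbon C8, and N7 is bonded to C8 and carries both Cl6 and the formal negative charge. The methoxy group stands on the ring carbon next to C9. On the right, C9 is bonded to N7, C8 sits between N7 and O4, and chloride stands apart. So C9-N7 forms, C9-C8 breaks and N7-Cl6 breaks.

Now we follow the forecaster's line of thought. The forecaster reasoned that N7 would become electron-deficient as chloride departed. It pictured C9 swinging from C8 toward N7 through a bridged arrangement. It reasoned that the ring would carry some positive character there. The forecaster argued that the methoxy group should feed electron density to C9 and ease that bridging. The surrounding medium should also help the chloride away. From these effects it guessed a figure for the barrier. The forecaster expected the forming bond to be long but clearly bonding. It expected N7-Cl6 to be clearly stretched past its normal length. The forecaster reasoned that bond breaking would be advanced and bond making partial, with C9-C8 stretched only modestly. From this it concluded that the transition state would be central.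

Let us turn to the calculation, and take the geometry of the saddle point. We begin with the new bond. The optimised structure has a C9-N7 distance of 1.95 Å at the transition state, and the path ends at a C9-N7 distance of 1.39 Å at the product end of the path. The blind forecast of 2.05 Å for C9-N7 at the transition state came out 0.10 Å too long, which counts as a hit.

Next we look at the chlorine. The path opens with an N7-Cl6 distance of 1.81 Å at the reactant end of the path and reaches an N7-Cl6 distance of 2.41 Å at the transition state. The forecast of 2.35 Å for N7-Cl6 came out 0.06 Å too short, which counts as a hit.

The carbon-carbon bond belongs on the board as well: it starts from a C9-C8 distance of 1.52 Å at the reactant end of the path and comes to a C9-C8 distance of 1.58 Å at the transition state.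

How high does this saddle point stand? Unless something else is named, an energy here is an electronic energy at ωB97M-V/def2-TZVP on geometries from B3LYP-D3(BJ)/ma-def2-SVP (with p functions on hydrogen) in a conductor-like polarizable continuum model of water, and a barrier is counted from the reactant at its lowest located minimum; the geometries were optimised in that medium too. We can begin with what the medium does. Going from the gas phase to a conductor-like polarizable continuum model of water at B3LYP-D3(BJ)/ma-def2-SVP (with p functions on hydrogen), both on the geometries optimised in a conductor-like polarizable continuum model of water, in electronic energy, lowers the barrier, counted from the reactant at its lowest located minimum, by 4.8 kcal/mol. Now for the height itself: the barrier in electronic energy above the reactant at its lowest located minimum in a conductor-like polarizable continuum model of water, always with the saddle point and the minima on both sides as optimised at B3LYP-D3(BJ)/ma-def2-SVP (with p functions on hydrogen), comes to 12.1 kcal/mol at B3LYP-D3(BJ)/ma-def2-SVP (with p functions on hydrogen), 20.6 kcal/mol at M06-2X/def2-TZVP, 17.2 kcal/mol at PBE0-D3(BJ)/def2-TZVP, 18.8 kcal/mol at ωB97X-D/def2-TZVP and 20.3 kcal/mol at ωB97M-V/def2-TZVP. The blind forecast of 21.0 kcal/mol for the barrier in electronic energy above the reactant at its lowest located minimum at ωB97M-V/def2-TZVP//B3LYP-D3(BJ)/ma-def2-SVP (with p functions on hydrogen) in a conductor-like polarizable continuum model of water came out 0.7 kcal/mol too high, which counts as a hit. Over the whole step, the calculation has a reaction energy in electronic energy between the separate, relaxed molecules of the two sides at ωB97M-V/def2-TZVP//B3LYP-D3(BJ)/ma-def2-SVP (with p functions on hydrogen) in a conductor-like polarizable continuum model of water that comes to -41.2 kcal/mol.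

That leaves one question: where on the path does the saddle point stand? By bond order is meant the Wiberg bond order in the IAO basis, by charge the IAO charge, at B3LYP-D3(BJ)/ma-def2-SVP (with p functions on hydrogen). At the saddle point we write down a C9-N7 bond order of 0.34 at the transition state, a C9-C8 bond order of 0.72 and an N7-Cl6 bond order of 0.33. Around C8 we read a C8-N7 bond order of 1.61 and a C8-O4 bond order of 1.55.

The charges go up in pairs. For the leaving atom we set Cl6 with a charge of -0.14 e at the reactant end of the path next to Cl6 with a charge of -0.71 e at the transition state. For the nitrogen the pair is N7 with a charge of -0.53 e at the reactant end of the path and N7 with a charge of -0.34 e at the transition state.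

Now we measure how far each bond has come. N7-Cl6 has covered 64% of the way to its product bond order. C9-N7 has covered 30% of the way to its product bond order. C9-C8 has covered 22% of the way to its product bond order. On average the three forming and breaking bonds stand at 39% of their change in bond order. The step has a synchronicity of 0.67 at the transition state. The blind forecast that the transition state would be central does not hold: this is an early transition state.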